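Let us read the groups off the drawing: `C[C:1]([CH3:3])=[C:5](C)[C:4](c1ccncc1)=[O:9]>>C[C:1](=[CH2:3])/[C:5](C)=[C:4](/c1ccncc1)[OH:9]`. On the left, C1 carries two methyl carbons, and C3 is one of them. C1 is double-bonded to C5, which bears a third methyl group and the carbonyl carbon C4. C4 holds O9 and a six-membered pyridine ring, joined through the ring carbon opposite the nitrogen. H3 sits on C3 on the left and on O9 on the right.

Reading across the arrow, H3-C3 breaks and H3-O9 forms. C3-C1 rises to a double bond, and so does C5-C4. C1-C5 drops to a single bond, and so does C4-O9. The pyridine ring stands on both sides as drawn. The step drawn here, read from left to right, is a [1,5] sigmatropic shift of hydrogen from a methyl group, cis to the carbonyl group, to the oxygen of an enone or enal, giving a dienol.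

We have one set of structures to work with. The saddle point and the minima on both sides were optimised at B3LYP-D3(BJ)/def2-SVP in the gas phase, and every other level here is a single point on those structures. That leaves us some open questions. How high is the barrier for carrying H3 from C3 to O9? What does M06-2X/6-31G(d) do to that barrier, and what does PBE0-D3(BJ)/def2-TZVP do? And what reaction energy does each of the three levels give?

Here the level is B3LYP-D3(BJ)/def2-SVP in the gas phase, energies are told in electronic energy and a barrier is measured from the reactant at its lowest located minimum, save where something else is named. We take the shifts first, one level at a time, beginning with the name that came first in our question. With B3LYP-D3(BJ)/def2-SVP as the reference, M06-2X/6-31G(d)//B3LYP-D3(BJ)/def2-SVP gives a barrier, counted from the reactant at its lowest located minimum, that is 6.0 kcal/mol higher, in electronic energy in the gas phase. Turning to the second name on the board, with B3LYP-D3(BJ)/def2-SVP as the reference, PBE0-D3(BJ)/def2-TZVP//B3LYP-D3(BJ)/def2-SVP moves the barrier, counted from the reactant at its lowest located minimum, by no more than 0.8 kcal/mol, in electronic energy in the gas phase: the two values count as about the same.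

With the shifts written up, we put down the barriers themselves, starting from the geometry's own level and keeping the same order for the other two. Keeping the structures of the saddle point and of the minima on both sides as B3LYP-D3(BJ)/def2-SVP gave them, the barrier in electronic energy above the reactant at its lowest located minimum in the gas phase is 27.3 kcal/mol at B3LYP-D3(BJ)/def2-SVP, 33.3 kcal/mol at M06-2X/6-31G(d) and 26.5 kcal/mol at PBE0-D3(BJ)/def2-TZVP.

We leave the saddle point now and look only at the two ends, the reactant `CC(C)=C(C)C(=O)c1ccncc1` and the dienol `C=C(C)/C(C)=C(\O)c1ccncc1`. For the geometry's own level we write down a 10.2 kcal/mol reaction energy between the reactant and the product, each at its lowest located minimum, in electronic energy at B3LYP-D3(BJ)/def2-SVP in the gas phase. Next to it comes a 12.3 kcal/mol reaction energy between the reactant and the product, each at its lowest located minimum, in electronic energy at M06-2X/6-31G(d)//B3LYP-D3(BJ)/def2-SVP in the gas phase. The third entry on the board is an 8.7 kcal/mol reaction energy between the reactant and the product, each at its lowest located minimum, in electronic energy at PBE0-D3(BJ)/def2-TZVP//B3LYP-D3(BJ)/def2-SVP in the gas phase.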